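`c1ccc([N+:6](=[CH2:3])[O-:2])cc1.C/[CH:8]=[CH:4]\C(F)(F)F`

Two bonds have to be made, C3-C8 and O2-C4, and the reaction as drawn shows the atoms that carry them: `c1ccc([N+:6](=[CH2:3])[O-:2])cc1.C/[CH:8]=[CH:4]\C(F)(F)F>>C[C@@H:8]1[CH2:3][N:6](c2ccccc2)[O:2][C@@H:4]1C(F)(F)F`. C3-N6 drops to a single bond, and C8-C4 drops to a single bond. N6-O2 is drawn as a single bond on both sides. As drawn, from left to right, this step is a 1,3-dipolar cycloaddition of a nitrone to an alkene.

A sceptic reads the drawing atom by atom and takes none of this on trust. On the left, C3 is a methylene carbon double-bonded to N6. N6 carries the phenyl ring and a formal positive charge, and O2 carries a formal negative charge. In the alkene, C8 bears the methyl group and C4 bears the trifluoromethyl group, and each of these two carbons holds one hydrogen. On the right, C3 is bonded to C8 and N6, O2 is bonded to N6 and C4, and C8 is bonded to C4, so a ring closes. The product as drawn holds a ring of five atoms. It shows no formal charge on N6 or O2, and C8 and C4 are drawn as stereocentres. The transition state in the calculation is the exo one.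

Claims need their terms before they need numbers. For all that comes, the level is B3LYP-D3(BJ)/def2-SVP in the gas phase, the energies are given in electronic energy and a barrier is counted from the complex of the two partners, unless something else is named. As for the bonds, by bond order is meant the Wiberg bond order in the IAO basis, by charge the IAO charge.

Distances are the plainest test: how far apart stand C3 and C8, and O2 and C4, on the way up? 23% into the stretch of the path in which the bonds change, the electronic energy at B3LYP-D3(BJ)/def2-SVP in the gas phase stands at 6.4 kcal/mol above the complex of the two partners; C3-C8 is 2.43 Å long (bond order 0.16), O2-C4 is 2.37 Å long (0.13).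

C3 stays bonded to N6 in both drawings. Where on this path does the transition state lie? The transition state lies at 43% of the stretch of the path in which the bonds change.

How high does that saddle point stand? The climb to it comes to a barrier of 9.0 kcal/mol above the complex of the two partners, in electronic energy at B3LYP-D3(BJ)/def2-SVP in the gas phase. Beside it stands a barrier of 12.8 kcal/mol above the complex of the two partners, in electronic energy at ωB97M-V/def2-TZVP//B3LYP-D3(BJ)/def2-SVP in the gas phase.

How much of the change in C3-C8 and O2-C4 has happened at that saddle point? The two forming bonds have made 34% of their change in bond order at the transition state, on average: by that measure (under 40% early, over 60% late) it is early; where it lies on the way, in per cent of the stretch, is another measure. The path runs in one stage.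

A bond counts as made once its length and order say so. What do C3-C8 and O2-C4 look like on the other side of the saddle point? 96% into the stretch of the path in which the bonds change, the electronic energy at B3LYP-D3(BJ)/def2-SVP in the gas phase stands at 19.8 kcal/mol below the complex of the two partners; C3-C8 is 1.57 Å long (bond order 0.95), O2-C4 is 1.64 Å long (0.84). From the point at 96% of that stretch the energy has 10.3 kcal/mol yet to fall to the minimum at the product end of the path. The calculation gives a reaction energy that comes to -30.1 kcal/mol between the minima at the two ends of the path, in electronic energy at B3LYP-D3(BJ)/def2-SVP in the gas phase.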